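`C[S:5](C)=O.Fc1cc(F)cc([C:9](=[O:2])[O:3][OH:7])c1`

The bonds S5-O7, H7-O2, O7-H7 and O7-O3 are the ones to look at in `C[S:5](C)=O.Fc1cc(F)cc([C:9](=[O:2])[O:3][OH:7])c1>>C[S:5](C)(=O)=[O:7].Fc1cc(F)cc([C:9]([OH:2])=[O:3])c1`. As drawn, from left to right, this step is an oxidation of a sulfoxide to a sulfone by a peracid. The barrier is computed for the neutral sulfoxide and the neutral peracid in the gas phase, so it gives no rate, and this step alone does not show how a sulfoxide compares with its sulfide.

What are you looking at on the left? One molecule is dimethyl sulfoxide: S5 carries two methyl groups and one oxygen. The other is a peracid. Its chain runs from a benzene ring through C9 to O3, O7 and H7. C9 bears O2 as a carbonyl oxygen, drawn double, and has a single bond to O3; O3 has a single bond to O7, and O7 carries H7. What stands on the ring? Two fluorines, each meta to the ring carbon that carries C9. Which atom of the peracid does sulfur take up? Look at the right-hand side and you find O7 on S5: the peroxide link O7-O3 breaks and S5-O7 forms. What becomes of H7? You find it on the carbonyl oxygen of the peracid: O7-H7 breaks and H7-O2 forms. What changes at C9 itself? O3-C9 rises to a double bond, and C9-O2 drops to a single bond. Now read the products. In the sulfone, S5 bears two methyl groups and two oxygens, and O7 is the new one. In the carboxylic acid, C9 carries O3 as its carbonyl oxygen and O2 as a hydroxyl oxygen with the former H7 on it.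

B3LYP-D3(BJ)/def2-SVP for energies, geometries and harmonic frequencies alike, ideal gases at 298.15 K and 1 atm each; in this class two molecules meet at the saddle point, and barriers count from the separated molecules. A free energy of activation holds more than the electronic barrier: the changes in zero-point energy and thermal enthalpy, and the entropy change times minus the temperature. This step's barrier is 4.3 kcal/mol in electronic energy and 14.7 kcal/mol in free energy: a correction of +10.4 kcal/mol. The entropy term alone comes to +10.4 kcal/mol: at the saddle point two molecules move as one unit, and free motion has turned into vibration. In the 53 steps counted for this class the median correction is +11.0 kcal/mol, four in five from +10.4 kcal/mol to +11.7 kcal/mol; this step's correction lies at the lower end of that range. With 11.0 kcal/mol added, the electronic barrier met the barrier in free energy within 0.7 kcal/mol in at least four of five counted steps; the same serves for a further step of the class. Tried on this step: 4.3 kcal/mol and 11.0 kcal/mol add up to 15.3 kcal/mol; the calculation gives 14.7 kcal/mol: 0.6 kcal/mol off, inside the margin.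

How often such an estimate holds was counted on some computed cases of the class; for further cases it may hold less often.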